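`C1[O:8][C@H:3]1[C:2]#[CH:6]`

Four atoms make the ring in which the bonds change at the saddle point, O8, C3, C2 and C6, and you read them off the reaction: `C1[O:8][C@H:3]1[C:2]#[CH:6]>>C1[O:8][CH:6]=[C:2]=[CH:3]1`. This step is classed by the bonds that change in it: a carbon-oxygen bond forms, a carbon-oxygen bond breaks, a carbon-carbon single bond becomes a double bond and a carbon-carbon triple bond becomes a double bond; the other members are steps that start from one molecule, taken from two public data sets and computed anew, that share this pattern. For the class it counts which bonds change and which of them share an atom, nothing else in the molecule; no member has more than 8 non-hydrogen atoms.

What do you have on the left? An epoxide: a ring of three atoms, made of O8, C3 and a methylene carbon. C3 carries one hydrogen and a terminal alkyne, and as drawn it is a stereocentre. C2 is the alkyne carbon bonded to C3, and C6, the other end of the triple bond, bears one hydrogen. Beyond these hydrogens and the methylene carbon, the reacting atoms carry no substituent.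

Which bonds change? Look at O8. C3-O8 breaks, and the ring of three atoms opens. C6-O8 forms, a new bond from the oxygen to the terminal alkyne carbon. C6-C2 drops to a double bond, and C2-C3 rises to a double bond.

What do you have on the right? A new ring of five atoms, a cyclic allene. O8 now stands between the methylene carbon and C6, and C2 bears two double bonds, one to C3 and one to C6.

In this class one molecule passes through the saddle point; its barriers here are measured from the minimum at the reactant end of the path, at B3LYP-D3(BJ)/def2-SVP, gas phase, on that level's own geometries and harmonic frequencies. The energy that vibrations keep at absolute zero, the zero-point energy, differs between starting point and saddle point: that difference is added to the electronic barrier. This step's barrier: 65.7 kcal/mol in electronic energy, 64.2 kcal/mol with zero-point energy; the correction is -1.5 kcal/mol. Over 33 counted steps of the class: a median correction of -1.7 kcal/mol, -2.1 kcal/mol to -1.5 kcal/mol for four in five; this step's correction lies at the upper end of that range. The rule to carry over: electronic barrier less 1.7 kcal/mol gives the barrier with zero-point energy, within 0.4 kcal/mol for at least four in five counted steps. For this step the median correction gives 64.0 kcal/mol, the computed barrier 64.2 kcal/mol: a gap of 0.2 kcal/mol, inside the margin.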